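As drawn, `C=C/[CH:4]=[N+:9](/C)[O-:7].FC(F)(F)[C:6]1=[CH:3]CCC1>>C=C[C@@H:4]1[N:9](C)[O:7][C@@H:3]2CCC[C@:6]12C(F)(F)F` joins a carbon that bears a vinyl group to a carbon that bears a trifluoromethyl group. On the left, C4 carries the vinyl group and one hydrogen and stands double-bonded to N9, which carries a methyl group, a formal positive charge and O7, the site of a formal negative charge. The second partner, `FC(F)(F)[C:6]1=[CH:3]CCC1`, is built on a five-membered ring. Its double bond joins C6, the carbon with the trifluoromethyl group, to C3, which carries one hydrogen. Two bonds form, C4-C6 and O7-C3. C4-N9 drops to a single bond and C6-C3 drops to a single bond, and the reacting atoms form a ring of five atoms at the transition state. As drawn, from left to right, this step is a 1,3-dipolar cycloaddition of a nitrone to an alkene. The group on the reacting carbon of the ring sits under the dipole's middle atom, and the ring that holds the reacting double bond points away from that atom.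

The forecaster reasoned that building a quaternary carbon at the ring fusion would raise the barrier. Partial loss of the vinyl conjugation at C4 should slow the step further. The forecaster argued that the withdrawing trifluoromethyl group would lower the barrier a little. The forecaster concluded that the penalty would outweigh this help, with a barrier somewhat above that of a nitrone adding to a terminal alkene. The forecaster reasoned that trading two pi bonds for two sigma bonds would make the step strongly downhill, and it thought that the new quaternary carbon and the lost conjugation would temper this slightly.

To put numbers on these questions, what follows is electronic energy at ωB97M-V/def2-TZVP on geometries from B3LYP-D3(BJ)/def2-SVP in the gas phase, with each barrier counted from the separated molecules, wherever nothing else is named. The calculation finds a barrier that comes to 10.7 kcal/mol in electronic energy above the separated molecules at ωB97M-V/def2-TZVP//B3LYP-D3(BJ)/def2-SVP in the gas phase. As to the height of that barrier, the blind forecast of 17.0 kcal/mol for the barrier in electronic energy above the separated molecules at ωB97M-V/def2-TZVP//B3LYP-D3(BJ)/def2-SVP in the gas phase turned out 6.3 kcal/mol too high.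

A second starting point is the complex that the two partners form at the reactant end of the path. From there the saddle point stands at a barrier that comes to 19.0 kcal/mol in electronic energy above the complex of the two partners at ωB97M-V/def2-TZVP//B3LYP-D3(BJ)/def2-SVP in the gas phase. Counted from the complex of the two partners the barrier in electronic energy at B3LYP-D3(BJ)/def2-SVP in the gas phase is 11.2 kcal/mol higher than counted from the separated molecules. One caution: in a basis of this size each partner borrows the other's basis functions once the two are close, which lowers the complex and the transition state by a few kcal/mol against the separated molecules (basis-set superposition).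

Next the method changes while the structures stay. Level after level on the same structures (the saddle point and the minima on both sides, from B3LYP-D3(BJ)/def2-SVP), the barrier in electronic energy above the separated molecules in the gas phase reads 5.9 kcal/mol at B3LYP-D3(BJ)/def2-SVP, 6.0 kcal/mol at B3LYP-D3(BJ)/6-31G(d), 4.9 kcal/mol at PBE0-D3(BJ)/def2-SVP and 10.7 kcal/mol at ωB97M-V/def2-TZVP. Of these values, in electronic energy in the gas phase, the change from B3LYP-D3(BJ)/def2-SVP to B3LYP-D3(BJ)/6-31G(d)//B3LYP-D3(BJ)/def2-SVP moves the barrier, counted from the separated molecules, by 0.1 kcal/mol: the two values count as about the same. In the same comparison, in electronic energy in the gas phase, the change from B3LYP-D3(BJ)/def2-SVP to PBE0-D3(BJ)/def2-SVP//B3LYP-D3(BJ)/def2-SVP moves the barrier, counted from the separated molecules, by 1.0 kcal/mol: the two values count as about the same.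

Solvent comes last, in four continuum settings. In the first, going from the gas phase to a conductor-like polarizable continuum model of toluene at B3LYP-D3(BJ)/def2-SVP, in electronic energy, raises the barrier, counted from the separated molecules, by 2.2 kcal/mol. In the second, going from the gas phase to the SMD (solvation model based on density) continuum model of toluene at B3LYP-D3(BJ)/def2-SVP, in electronic energy, raises the barrier, counted from the separated molecules, by 3.0 kcal/mol. In the third, going from the gas phase to a conductor-like polarizable continuum model of acetonitrile at B3LYP-D3(BJ)/def2-SVP, in electronic energy, raises the barrier, counted from the separated molecules, by 4.1 kcal/mol. In the fourth, going from the gas phase to the SMD (solvation model based on density) continuum model of acetonitrile at B3LYP-D3(BJ)/def2-SVP, in electronic energy, raises the barrier, counted from the separated molecules, by 4.0 kcal/mol.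

The step ends in the product `C=C[C@@H]1N(C)O[C@@H]2CCC[C@]12C(F)(F)F`. The step has a -33.7 kcal/mol reaction energy in electronic energy between the separate, relaxed molecules of the two sides at ωB97M-V/def2-TZVP//B3LYP-D3(BJ)/def2-SVP in the gas phase. The blind forecast of -34.0 kcal/mol for the reaction energy in electronic energy between the separate, relaxed molecules of the two sides at ωB97M-V/def2-TZVP//B3LYP-D3(BJ)/def2-SVP in the gas phase turned out 0.3 kcal/mol too low, which counts as a hit. The path has a -23.6 kcal/mol reaction energy in electronic energy between the minima at the two ends of the path at ωB97M-V/def2-TZVP//B3LYP-D3(BJ)/def2-SVP in the gas phase. The path also shows a -14.7 kcal/mol reaction energy in electronic energy between the minima at the two ends of the path at B3LYP-D3(BJ)/def2-SVP in the gas phase.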